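What does swapping the bromine at the far end of this diazo ketone's chain for a cyclobutyl ring do to its barrier for losing dinitrogen?

Start with the drawing. In `[N-:8]=[N+:6]=[CH:7][C:9](=O)[CH2:1]CBr` the diazo group sits on C7, C7 is bonded to the carbonyl carbon C9, and C9 carries the methylene carbon C1. The step is `O=[C:9]([CH:7]=[N+:6]=[N-:8])[CH2:1]CBr>>[N:8]#[N:6].O=[C:9]=[CH:7][CH2:1]CBr`: C1 moves from C9 to C7 and dinitrogen leaves, giving a ketene. So C1-C7 forms, and C1-C9 and C7-N6 break. C1 is bonded to a second methylene carbon, and that carbon carries the one group that differs: the bromine atom here, a cyclobutyl ring in `[N-:8]=[N+:6]=[CH:7][C:9](=O)[CH2:1]CC1CCC1`. That puts each group one carbon away from C1.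

The forecaster reasoned that C1 would have to carry some positive character as it slides from C9 to C7. It expected the bromine atom to drain electron density from C1 and to make that migration a little harder. It expected the cyclobutyl group to leave C1 slightly richer. The forecaster thought the effect would be attenuated along the saturated chain. It expected the cyclobutyl member to have the lower barrier, and it guessed a size for the gap.

Unless something else is named, an energy here is an electronic energy at ωB97M-V/def2-TZVP on geometries from B3LYP-D3(BJ)/def2-SVP in the gas phase, and a barrier is counted from the reactant at its lowest located minimum. On the order of the two members, the blind forecast that the cyclobutyl member would have the lower barrier holds: the barrier in electronic energy above the reactant at its lowest located minimum at ωB97M-V/def2-TZVP//B3LYP-D3(BJ)/def2-SVP in the gas phase for the cyclobutyl member, 33.4 kcal/mol, is lower than that for the bromo member, 34.5 kcal/mol. The size of the gap comes next: the blind forecast of 1.0 kcal/mol for the gap by which the cyclobutyl member would lie below the other, both barriers taken in electronic energy above the reactant at its lowest located minimum at ωB97M-V/def2-TZVP//B3LYP-D3(BJ)/def2-SVP in the gas phase, came out 0.1 kcal/mol too small, which counts as a hit. Set side by side, the barrier in electronic energy above the reactant at its lowest located minimum at ωB97M-V/def2-TZVP//B3LYP-D3(BJ)/def2-SVP in the gas phase of the bromo member lies 1.1 kcal/mol above that of the cyclobutyl member.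

Now to the transition states. Charges are IAO charges and bond orders are Wiberg bond orders in the IAO basis, at B3LYP-D3(BJ)/def2-SVP. The group stands close to C1. The bonds to ask about are the two at C1, each measured against C7-N6. At the transition state of the cyclobutyl member, C7-N6 is further along than C1-C7, and C7-N6 is further along than C1-C9 at the transition state of the cyclobutyl member. For the other chain, C7-N6 is further along than C1-C7 at the transition state of the bromo member, and at the transition state of the bromo member, C7-N6 is further along than C1-C9. Put the two transition states beside each other, and the two members are about the same in the mean share of their change in bond order that the three forming and breaking bonds have made, the charge on C1, the charge on C9, the charge on C7, the charge on N6 and the synchronicity, all at the transition state.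

The step ends at the ketene and dinitrogen, and the reaction energy in electronic energy between the separate, relaxed molecules of the two sides at ωB97M-V/def2-TZVP//B3LYP-D3(BJ)/def2-SVP in the gas phase for the cyclobutyl member, -32.3 kcal/mol, and that for the bromo member, -32.8 kcal/mol, are about the same. One last look, with the method that produced the geometries: the barrier in electronic energy above the reactant at its lowest located minimum at B3LYP-D3(BJ)/def2-SVP in the gas phase for the bromo member, 44.7 kcal/mol, is higher than that for the cyclobutyl member, 43.6 kcal/mol.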